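`F/[CH:9]=[CH:2]/[CH:5]=[CH2:7].CN(C)C(=O)C[CH:8]=[O:4]`

Let us start with what the drawing gives us. In one molecule a fluorine sits on C9, at one end of the four-carbon chain C9, C2, C5, C7, and C7 at the other end is a methylene end. In the other molecule C8 is double-bonded to O4 and carries one hydrogen and a methylene that leads on to the dimethylamide group. Here is the step: `F/[CH:9]=[CH:2]/[CH:5]=[CH2:7].CN(C)C(=O)C[CH:8]=[O:4]>>CN(C)C(=O)C[C@H:8]1[C@H:9](F)[CH:2]=[CH:5][CH2:7][O:4]1`. As drawn, from left to right, this step is a hetero-Diels-Alder reaction of a diene with a heterodienophile.

The carbon with the fluorine meets C8, so C9-C8 forms, and at the other end C7-O4 forms. That makes two new bonds and a six-membered ring in the product, holding O4 and the carbons C8, C9, C2, C5 and C7. C8-O4 drops to a single bond, as do C9-C2 and C5-C7, while C2-C5 rises to a double bond. At the saddle point the reacting atoms form a ring of six atoms, and the shape is exo. That saddle point and the minima on both sides are optimised at B3LYP-D3(BJ)/def2-SVP; each other level we meet is a single point on those geometries.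

How high is the saddle point above the starting molecules? How much energy comes out across the step? And what does each other level give on the same structures?

What follows is electronic energy at B3LYP-D3(BJ)/def2-SVP in the gas phase, with each barrier counted from the separated molecules, wherever nothing else is named. The calculation finds a 21.5 kcal/mol barrier at B3LYP-D3(BJ)/def2-SVP in the gas phase, in electronic energy, above the separated molecules. Across the step from left to right stands a -27.2 kcal/mol reaction energy at B3LYP-D3(BJ)/def2-SVP in the gas phase, in electronic energy, between the separate, relaxed molecules of the two sides.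

We keep the geometries, and the first set of single points gives a 27.8 kcal/mol barrier at M06-2X/def2-TZVP//B3LYP-D3(BJ)/def2-SVP in the gas phase, in electronic energy, above the separated molecules. Set against B3LYP-D3(BJ)/def2-SVP, M06-2X/def2-TZVP//B3LYP-D3(BJ)/def2-SVP raises the barrier, counted from the separated molecules, by 6.3 kcal/mol; both barriers are in electronic energy in the gas phase. For the step as a whole we now have a -28.7 kcal/mol reaction energy at M06-2X/def2-TZVP//B3LYP-D3(BJ)/def2-SVP in the gas phase, in electronic energy, between the separate, relaxed molecules of the two sides.

For our final stop on the board, the saddle point comes with a 28.0 kcal/mol barrier at ωB97X-D/6-311+G(d,p)//B3LYP-D3(BJ)/def2-SVP in the gas phase, in electronic energy, above the separated molecules. Set against B3LYP-D3(BJ)/def2-SVP, ωB97X-D/6-311+G(d,p)//B3LYP-D3(BJ)/def2-SVP raises the barrier, counted from the separated molecules, by 6.5 kcal/mol; both barriers are in electronic energy in the gas phase. The two sides of the step stand apart by a -27.8 kcal/mol reaction energy at ωB97X-D/6-311+G(d,p)//B3LYP-D3(BJ)/def2-SVP in the gas phase, in electronic energy, between the separate, relaxed molecules of the two sides.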